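The forecaster thought of a thermal ring opening the moment the structures appeared, a cyclobutene unzipping to a conjugated diene. Let me put on the board what it was looking at. The reactant `C[C:4]1=[CH:1][CH2:2][C@H:5]1C` is a four-membered ring of C4, C1, C2 and C5, with a double bond between C4 and C1. A methyl group stands on C4 and another on C5. The product is `[CH2:2]=[CH:1]/[C:4](C)=[CH:5]\C`, and you can see that the ring has gone. C2-C5 breaks, C1-C4 drops to a single bond, C2-C1 rises to a double bond, and C4-C5 rises to a double bond.

How high should the barrier be? The forecaster reasoned that the methyl group on C4 would hardly touch it. It expected the methyl group on C5 to rotate outward and to ease the barrier a little, but it mistook the direction: the drawn Z product requires that methyl group to rotate inward. The forecaster argued that opening the four-membered ring would be the main driving force. It still thought that the breaking bond would have to stretch and that the terminal carbons would have to twist before the new pi bonds could form.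

And what should the transition state look like? The forecaster pictured the breaking bond stretched there and committed to a length for it. It reasoned that the step would release energy, and it assumed that the electronic reorganization would still be incomplete at that geometry. The forecaster concluded that the transition state would be central.

Now you can turn to the calculation. One convention comes before any energy: energies are given in electronic energy at ωB97M-V/def2-TZVP//B3LYP-D3(BJ)/def2-SVP in the gas phase, unless something else is named, and a barrier is counted from the minimum at the reactant end of the path. How high is the climb? The calculation gives a barrier of 43.4 kcal/mol in electronic energy above the minimum at the reactant end of the path at ωB97M-V/def2-TZVP//B3LYP-D3(BJ)/def2-SVP in the gas phase. The blind forecast of 33.0 kcal/mol for the barrier in electronic energy above the minimum at the reactant end of the path at ωB97M-V/def2-TZVP//B3LYP-D3(BJ)/def2-SVP in the gas phase lies 10.4 kcal/mol under the calculated value. The step as a whole carries a reaction energy of -4.2 kcal/mol in electronic energy between the minima at the two ends of the path at ωB97M-V/def2-TZVP//B3LYP-D3(BJ)/def2-SVP in the gas phase.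

What happens to the breaking bond? The optimised structures have C2-C5 at 1.57 Å at the reactant end of the path and C2-C5 at 2.20 Å at the transition state. The forecast of 2.13 Å for C2-C5 is 0.07 Å shorter than the calculated value and counts as a hit.

How far have the bonds come at the saddle point? You need one more convention here: by bond order is meant the Wiberg bond order in the IAO basis, by charge the IAO charge, at B3LYP-D3(BJ)/def2-SVP. Take the two carbons that part. The methylene end shows C2 with a charge of -0.24 e at the reactant end of the path and C2 with a charge of -0.27 e at the transition state. The methyl-bearing end shows C5 with a charge of -0.09 e at the reactant end of the path and C5 with a charge of -0.10 e at the transition state. Now the bonds themselves. The ring bond appears as C2-C5 with a bond order of 0.58. Around it the computed structure has C2-C1 with a bond order of 1.40 and C4-C5 with a bond order of 1.33, along with C1-C4 with a bond order of 1.53. C2-C5 has made 45% of its change in bond order. Along the path the bonds change in one stage. As for the look of the saddle point, the blind forecast that the transition state would be central holds: the transition state is central.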